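The bonds at stake appear in this step: `C[C:3](CCCCN=C=S)=[O:6].[RuH2:4]<-1<-2(<-[C-]#[O+])<-[P](C(C)C)(C(C)C)CC[NH:1]2CC[P]1(C(C)C)C(C)C>>C[C@@H:3](CCCCN=C=S)[O-:6].[RuH+:4]<-1<-2(<-[C-]#[O+])<-[P](C(C)C)(CC[NH:1]1CC[P]2(C(C)C)C(C)C)C(C)C`. As the drawing has it, C3-H4 forms while Ru4-H4 breaks. The step is the shift of a hydride from a pincer complex of ruthenium to a carbonyl group, as far as the ion pair. At the start Ru4 bears carbon monoxide and an amine pincer with two diisopropylphosphino arms. A second hydride sits on the same metal. The acceptor is a dialkyl ketone whose chain ends in an isothiocyanate group. The origin of both energies and geometries is OrbMol v2, a neural network potential. At the start the two molecules lie together as one complex.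

The forecaster had the drawing, the kind of step, the method and a note on the starting form, but no number. The forecaster judged H4 to sit on a very electron-rich metal, with the carbon monoxide withdrawing some density and the phosphine arms, the amine and the other hydride all pushing electrons in. It reasoned that the other hydride, probably placed across the metal from H4, left Ru4-H4 weak and ready to give up H4. It took the acceptor for a plain dialkyl ketone, less electrophilic than an aldehyde and lacking any aryl group to stabilise the charge developing at O6, and it allowed the remote isothiocyanate only a slight inductive pull. It expected the key help from the amine proton H1, which it pictured hydrogen-bonded to O6 in the starting complex, the contact strengthening as charge built and holding the pair together. It reasoned that separating charge in the gas phase cost energy, but that this tight contact and a possible attraction of the alkoxide to the opened metal site limited the penalty, and it judged the step moderately uphill. It expected a low to moderate barrier, as only part of the product's cost appeared at the saddle point and the hydride was strongly activated. Because the step was uphill, it placed the saddle point somewhat late, with C3-H4 still well stretched against a finished bond and Ru4-H4 drawn out from its starting length.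

OrbMol v2 was fitted to ωB97M-V/def2-TZVPD, and a small network taught at that level on like steps corrected its electronic energies. Electronic energies contain no zero-point energy, and a hydrogen moves in this step. Gas-phase electronic energy is meant, measured from the starting form. The path crosses a saddle point 10.1 kcal/mol above the start. Only one starting conformer and arrangement of the partners was followed. The guess for the barrier, 11.0 kcal/mol, was 0.9 kcal/mol too high. The second minimum sits 7.3 kcal/mol above the first. The guess of 6.0 kcal/mol for the end minus the start proved 1.3 kcal/mol too low. One barrier of the step, forward or back, lies near the error of the method.

C3-H4 is 1.61 Å in the transition structure; the forecast of 1.55 Å for C3-H4 in the transition state ended up 0.06 Å too short. Ru4-H4 is 1.78 Å at the saddle point; for Ru4-H4 in the transition state the forecast was 1.87 Å, 0.09 Å too long. O6···H1 comes to 1.93 Å in the transition state, and at the saddle point N1-H1 comes to 1.03 Å. The angle N1-H1-O6 measures 150° in the transition structure, and the angle Ru4-H4-C3 is 138° at the transition state. At the saddle point O6-C3 comes to 1.25 Å, and Ru4-N1 stands at 2.18 Å at the transition state. H1 stays on N1, and at the end it holds O6 in an ion pair, and its own move was not followed. At the end H4 still bridges to Ru4, although the drawing gives no bond. No bond lengths are given for the start and the end, as too few were checked.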